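`[c:3]1(-[n:10]2[c:9]3c(c(c([c:5]2=[O:4])CCCC)O)ccc[n:2]3)[cH:8]ccc[c:1]1[CH3:7]`

Look first at the groups around N10-C3, the bond from the lactam nitrogen to the aryl ring, in this drawing: `[c:3]1(-[n:10]2[c:9]3c(c(c([c:5]2=[O:4])CCCC)O)ccc[n:2]3)[cH:8]ccc[c:1]1[CH3:7]`. Next to the axis, C5 bears a carbonyl oxygen, C9 belongs to a fused ring, C8 bears a hydrogen and C1 bears a methyl group. Inside the lactam ring N10 is bonded to C5 and C9, and inside the aryl ring C3 is bonded to C1 and C8. N2, the bare ring nitrogen of the fused pyridine, is bonded to C9, and H7 belongs to the methyl group. The motion is a rotation around the bond between two aromatic rings, through the flat form. The moving part is N10-C3, with the aryl ring turning against the fused ring system, while the butyl chain and the hydroxy group sit away from that bond on the lactam ring. OrbMol v2 (a neural network potential) yielded energies and structures.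

The forecaster took the ring planes to sit roughly square to each other at the start, with the methyl group and the carbonyl oxygen unable to share a plane and little gained from conjugation across the bond. In the flat form the forecaster saw the methyl group squeezing past O4 while H8 passed the bare pyridine nitrogen N2. That other contact seemed mild, perhaps even faintly attractive, and far easier than a carbon-hydrogen neighbour in the place of N2 would have been. Nearly all the strain was therefore placed at the meeting of methyl and oxygen, where the lactam oxygen was thought to project towards the aryl ring. The forecaster supposed the top could ease this by opening the angles at N10 and C3, bending the methyl group away and puckering the bond out of plane. The butyl and hydroxy groups were dismissed as too remote to matter. A methyl group against a carbonyl, with the other side almost free, pointed to a substantial barrier, though not a locked one.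

The calculation followed the aryl ring from the start through the saddle point to the finish, with every bond kept. The twist about N10-C3 is about 90° at the outset, 9° at the top and about 85° at the finish. On the twist at the start the forecaster offered 84°, which is about 6° too narrow. At the top C9 faces C8 and C5 faces C1. These contacts sit on opposite edges of the aryl ring. Where C9 passes C8, N2···H8 closes to 2.16 Å at the top, and where C5 passes C1, the nearest approach is O4···H7 at 2.25 Å. The dihedral angle C9-N10-C3-C1 measures 176° at the top. N10-C3 comes to 1.45 Å at the top, against 1.44 Å at the outset and 1.44 Å at the finish. At the outset the angle N10-C3-C1 is 119°, at the top 126°, at the finish 119°. Now the energies. Gas-phase electronic energy is meant, counted from the starting form, if nothing else is said. The path requires a climb of 29.7 kcal/mol in electronic energy to the saddle point and carries a free energy barrier of 31.3 kcal/mol at 298 K (Grimme's treatment of low modes). The barrier rests on one starting conformer. The guess for the barrier in electronic energy, 19.0 kcal/mol, turned out 10.7 kcal/mol too low. The potential aims to copy ωB97M-V/def2-TZVPD. The end minus the start is 0.1 kcal/mol in electronic energy, too little to call one the lower. In free energy at 298 K the end lies at 0.2 kcal/mol against the start. The passage with C9 facing C1 was not computed.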